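`C[C:7](=[O:1])[SiH2:3]c1cccc(Cl)c1`

What does the barrier of this step come to in two kinds of calculation, and what do I allow for on a next step of its class?

Begin with the groups in the drawing: C7 carries a methyl group and O1, and its third neighbour is Si3, which carries two hydrogens and a chlorinated benzene ring. The reaction as drawn is `C[C:7](=[O:1])[SiH2:3]c1cccc(Cl)c1>>C[C:7][O:1][SiH2:3]c1cccc(Cl)c1`. As drawn, from left to right, this step is a 1,2-shift of silicon from carbon to oxygen in an acylsilane.

Take the reactant atom by atom. C7 is a carbonyl carbon, with a double bond to O1 and single bonds to the methyl carbon and to Si3. O1 has C7 as its one neighbour. Si3 has four neighbours: C7, the two hydrogens and a carbon of the ring. That ring is six-membered and bears one chlorine, meta to the ring carbon that holds silicon. Neither side of the reaction carries a formal charge, and both sides are single molecules with the same atoms.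

Three bonds change, and all three lie among C7, O1 and Si3. The Si3-C7 bond breaks. The Si3-O1 bond forms. The C7-O1 bond drops to a single bond. The methyl group, the two hydrogens on Si3, the ring and its chlorine keep their bonds from left to right, and no hydrogen changes its place.

What is new in the product is an oxygen bridge: O1 now joins C7 to Si3. C7 bears two neighbours, the methyl carbon and O1, and no hydrogen. Si3 again has four neighbours, with O1 where C7 stood.

Counted from the reactant at its lowest located minimum: electronic energies, gas phase, geometries from B3LYP-D3(BJ)/def2-SVP throughout. +0.6 kcal/mol: by so much this step's barrier moves from B3LYP/def2-SVP, 34.3 kcal/mol, to B3LYP-D3(BJ)/def2-SVP, 34.9 kcal/mol. That move has a median of +1.4 kcal/mol in its class (43 steps computed alike) and runs from +0.5 kcal/mol to +2.1 kcal/mol in eight of ten: this step lies inside that span. In eight of ten or more of these steps the class's median, added to the barrier at B3LYP/def2-SVP, gave the barrier at B3LYP-D3(BJ)/def2-SVP to within 0.9 kcal/mol: on a next step of the class computed alike allow for that much. For this step the sum is 35.7 kcal/mol and the barrier at B3LYP-D3(BJ)/def2-SVP 34.9 kcal/mol: 0.8 kcal/mol apart, within the allowance; without the median added the miss is 0.6 kcal/mol; this step is itself among the 43 steps counted. This step's barrier is better taken from ωB97M-V/def2-TZVP, which on the same geometries gives 27.1 kcal/mol.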